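In the step `C/[N:9]=[C:4](\O)[CH:1]=[C:3](C)C>>C[N:9]1[C:3](C)(C)[CH:1]=[C:4]1O`, a methyl group sits on N9, a hydroxyl group on C4, one hydrogen on C1 and two methyl groups on C3. Steps of two public data sets, computed anew, with the same pattern of forming, breaking and order-changing bonds between the same elements make up its class.

What kind of molecule is the reactant? The reactant, `C/[N:9]=[C:4](\O)[CH:1]=[C:3](C)C`, is a neutral open chain with no ring. Its reacting atoms run N9, C4, C1, C3 in a line: a double bond between N9 and C4, a single bond between C4 and C1, a double bond between C1 and C3. As drawn, the methyl group on N9 and the hydroxyl group on C4 stand on the same side of the C4-N9 double bond. N9 and C3 are the two ends of this line and share no bond.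

Which bonds change? One bond forms: C3-N9 joins the two ends. C3-C1 drops to a single bond, C4-C1 rises to a double bond, and C4-N9 drops to a single bond. At the saddle point the reacting atoms form a ring of four atoms.

Does anything leave or change places? No bond breaks, and reactant and product are isomers: the hydrogen on C1, the hydroxyl group on C4 and all three methyl groups stay where they are.

What is new in the product? The product, `C[N:9]1[C:4](O)=[CH:1][C:3]1(C)C`, is a neutral four-membered ring of one nitrogen and three carbons. C3 now bears N9 beside its two methyl groups, and the one double bond lies between C4 and C1.

Gas phase, electronic energies, barriers from the minimum at the reactant end of the path; the geometries come from B3LYP-D3(BJ)/def2-SVP. 47.9 kcal/mol at M06-2X/def2-TZVP, 46.1 kcal/mol at ωB97M-V/def2-TZVP: this step's barrier moves by -1.8 kcal/mol between the two. For that change the class's median is -1.6 kcal/mol over 261 steps computed alike; eight of ten lie between -2.2 kcal/mol and -1.2 kcal/mol; this step lies inside that span. For a next step of this class computed alike: add the class's median to the barrier at M06-2X/def2-TZVP and allow for 0.6 kcal/mol: in eight of ten or more of these steps the sum lay that near the barrier at ωB97M-V/def2-TZVP. This step's own sum, 46.3 kcal/mol, misses its barrier at ωB97M-V/def2-TZVP by 0.2 kcal/mol: within the allowance; with nothing added the two barriers lie 1.8 kcal/mol apart; this step is one of the 261 steps counted.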